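Start with the drawing: `Clc1ccccc1[C:6]([CH:9]=[C:5]=[O:2])=[O:8].CO[C:4]#[CH:3]>>CO[c:4]1[o:8][c:6](-c2ccccc2Cl)[cH:9][c:5](=[O:2])[cH:3]1`. In `[O:2]=[C:5]=[CH:9][C:6](=[O:8])c1ccccc1Cl` the chlorophenyl ring sits on C6, C6 carries O8 as a ketone oxygen, and C9 links C6 to the ketene carbon C5, which carries O2. In the alkyne `[CH:3]#[C:4]OC` the methoxy group sits on C4, and C3 carries only a hydrogen. The other member uses the alkyne `[CH:3]#[C:4]C`, with a methyl group on C4 in place of the methoxy group, and the rest of the drawing stays the same. Two bonds form, O8-C4 and C5-C3. The product `CO[c:4]1[cH:3][c:5](=[O:2])[cH:9][c:6](-c2ccccc2Cl)[o:8]1` has a six-membered ring, and the methyl member ends at `C[c:4]1[cH:3][c:5](=[O:2])[cH:9][c:6](-c2ccccc2Cl)[o:8]1`. That puts the varied group directly on C4, an atom that gains a bond.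

What does swapping this group do to the barrier? The forecaster judged C5 to be the electrophilic site and expected C3 to attack it. The forecaster reasoned that a methoxy group on C4 would push electron density onto C3 and would stabilise the positive character developing on C4. A methyl group was thought to give only a weak push in the same direction. The forecaster concluded that the methoxy member would have the lower barrier and that the gap would be large.

Energies are given in electronic energy at ωB97M-V/def2-TZVP//B3LYP-D3(BJ)/def2-SVP in the gas phase, unless something else is named, and a barrier is counted from the separated molecules. The blind forecast that the methoxy member would have the lower barrier holds: the barrier in electronic energy above the separated molecules at ωB97M-V/def2-TZVP//B3LYP-D3(BJ)/def2-SVP in the gas phase for the methoxy member, 9.6 kcal/mol, is lower than that for the methyl member, 19.8 kcal/mol. Set side by side, the barrier in electronic energy above the separated molecules at ωB97M-V/def2-TZVP//B3LYP-D3(BJ)/def2-SVP in the gas phase of the methoxy member lies 10.2 kcal/mol below that of the methyl member. On the size of that gap, the blind forecast of 6.0 kcal/mol for the gap by which the methoxy member would lie below the other, both barriers taken in electronic energy above the separated molecules at ωB97M-V/def2-TZVP//B3LYP-D3(BJ)/def2-SVP in the gas phase, came out 4.2 kcal/mol too small.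

Now to the transition states, for which a note on conventions: the bond orders are of Wiberg's kind, in the IAO basis and the charges are IAO charges, at B3LYP-D3(BJ)/def2-SVP. The varied group stands on C4. The bond to ask about next is O8-C4. O8-C4 at the transition state of the methoxy member, 2.63 Å, is longer than that bond at the transition state of the methyl member, 2.34 Å. Then the other forming bond: C5-C3 at the transition state of the methyl member, 1.97 Å, is shorter than that bond at the transition state of the methoxy member, 2.10 Å. Within each member, how do the two bonds compare? At the transition state of the methoxy member, C5-C3 is further along than O8-C4, and C5-C3 is further along than O8-C4 at the transition state of the methyl member. As for the position on the path, the transition state is early in both members.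

Next, the charges on the carbons of the new bonds. The charge on C4 at the transition state of the methoxy member, 0.27 e, is more positive than that at the transition state of the methyl member, 0.15 e. On the alkyne's other carbon, the charge on C3 at the transition state of the methyl member, -0.26 e, is more positive than that at the transition state of the methoxy member, -0.32 e. At the ketene carbon, the charge on C5 at the transition state of the methyl member, 0.42 e, and that at the transition state of the methoxy member, 0.44 e, are about the same.

Where does each member end up? The reaction energy in electronic energy between the separate, relaxed molecules of the two sides at ωB97M-V/def2-TZVP//B3LYP-D3(BJ)/def2-SVP in the gas phase for the methoxy member, -70.8 kcal/mol, is lower than that for the methyl member, -58.5 kcal/mol. For comparison, the barrier in electronic energy above the separated molecules at B3LYP-D3(BJ)/def2-SVP in the gas phase for the methyl member, 12.3 kcal/mol, is higher than that for the methoxy member, 2.8 kcal/mol.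

Does the O8-C4 distance at the transition state go along with the barrier here?

In this pair the lower barrier in electronic energy above the separated molecules at ωB97M-V/def2-TZVP//B3LYP-D3(BJ)/def2-SVP in the gas phase goes with the longer O8-C4 distance at the transition state.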